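What does it cost to reach the transition state of this step? I write the reaction down: `c1ccn(n1)-c1ccc(cc1)Cn1c2c(cc[n:3]c2)c(c(c1)C(O)=O)=O.[CH3:4][Br:9]>>c1cnn(c1)-c1ccc(cc1)Cn1c2c[n+:3](ccc2c(=O)c(C(O)=O)c1)[CH3:4].[Br-:9]`. The step is a substitution of halide by the ring nitrogen of a pyridine-type ring.

I read the left side. N3 is a ring nitrogen in a six-membered ring, with two ring carbons as its neighbours and no hydrogen on it. That ring is fused to another six-membered ring, which holds the other ring nitrogen, a ring carbonyl and a carboxylic acid group. The other ring nitrogen bears a methylene group joined to a benzene ring, and that benzene ring carries a five-membered ring with two nitrogens. C4 is the methyl carbon, with three hydrogens and Br9 on it.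

Now the bonds. N3-C4 forms. C4-Br9 breaks. In the product N3 carries a formal positive charge, and Br9 stands alone as bromide.

How long are these two bonds at the saddle point? I fix the two outer pictures now. The reactant has a C4-Br9 separation of 1.94 Å at the reactant end. The product has N3-C4 of length 1.47 Å at the path's product end. The saddle point shows lengths of 1.92 Å for N3-C4 and 2.50 Å for C4-Br9 at the transition state.

How much bonding does each carry there? I need my terms for that: GFN2-xTB gave charges and Wiberg bond orders. The transition state holds N3-C4 with a bond order of 0.41 at the transition state and C4-Br9 with a bond order of 0.53.

Which partner gives charge? The substrate has given up charge at the saddle point, and the bromomethane has taken up charge at the transition state.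

I turn to the energy now; what comes next is in the setting: gas-phase free energy (1 atm, 298 K, low modes after Grimme), with barriers counted from the complex of the two partners, unless said otherwise. The origin of both geometries and energies is OrbMol v2, a neural network potential. So, the cost I asked about. The calculation finds a barrier of 34.2 kcal/mol. The barrier is that of one starting conformer. The potential was built to copy ωB97M-V in def2-TZVPD.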